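Which bonds change in this step? Look at the drawing: `[Rh+2:6]<-1<-2<-3<-4([O:4]C(C)=[O:3])(<-[cH]5[cH]4[cH-]1[cH]2[cH]35)<-[n:5]1c(c(cc(O)n1)-c1ccc(C=O)cc1)-c1[cH:1]cccc1>>[Rh+2:6]<-1<-2<-3<-45(<-[cH]6[cH-]1[cH]2[cH]4[cH]36)(<-[n:5]1nc(cc(c1-c1[c:1]5cccc1)-c1ccc(C=O)cc1)O)<-[O:4]=C(C)[OH:3]`. By the drawing, Rh6-C1 and H1-O3 form, and C1-H1 breaks. The step is a carbon-hydrogen cleavage at rhodium in which a bound carboxylate takes the hydrogen. Arrows in the drawing mark ligand atoms that lend electrons to the metal, and arrows from neighbouring carbons stand for one side-on hold. A neural network potential named OrbMol v2 produced both geometries and energies. In the starting complex Rh6 holds cyclopentadienyl and acetate. The acetate holds Rh6 through O4, and O3 is its free oxygen. N5 sits in a six-membered ring with two neighbouring nitrogens, which also carries a hydroxyl group and a phenyl ring bearing an aldehyde. The ring containing C1 hangs on the carbon beside N5. It is not drawn, but at the start C1 is in contact with Rh6. The system is a cation with one charge, treated without a counterion. In the final form Rh6, N5 and C1 lie in a five-membered ring, and O4 holds acetic acid on the metal.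

The forecaster saw the structures, the kind of step and a remark on the starting form, and no number. The forecaster took the metal for a cationic, electron-poor rhodium centre, whose unsubstituted ring, with fewer donating methyl groups than a permethylated one, ought to grip the aryl ring strongly and make the ortho hydrogen acidic. With N5 anchoring the aryl group, the five-membered metallacycle seemed cheap to form, apart from the twist the aryl needed toward the heterocycle. The start already looked pre-organised, with O3 near H1 and much of the cost of freeing an acetate arm and approaching the arene paid, which pointed to a modest remaining barrier. The saddle point was pictured as a concerted, six-membered deprotonation, with Rh6-C1 almost formed and C1-H1 clearly stretched but unbroken as the proton travelled to O3. For the energy change, a strong rhodium-aryl bond and an acid oxygen-hydrogen bond were set against a carbon-hydrogen bond and a strong anionic rhodium-acetate bond. These terms seemed almost to cancel, with the chelate tipping the balance a little toward the product.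

What did the calculation find? Rh6-C1 is 2.49 Å in the starting form, 2.20 Å at the top of the barrier and 2.01 Å in the final form. On Rh6-C1 at the transition state the forecaster offered 2.16 Å, which is 0.04 Å too short. C1-H1 goes from 1.09 Å in the starting form to 1.28 Å at the top of the barrier. On C1-H1 at the transition state the forecaster offered 1.33 Å, which is 0.05 Å too long. H1-O3 goes from 1.39 Å at the top of the barrier to 0.98 Å in the final form. Rh6-O4 is 2.02 Å in the starting form, 2.07 Å at the top of the barrier and 2.14 Å in the final form. At the top of the barrier the angle C1-H1-O3 comes to 165°. At the top of the barrier the angle O4-Rh6-C1 comes to 101°. The angle N5-Rh6-C1 is 77° at the top of the barrier and 78° in the final form.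

OrbMol v2 was fitted to ωB97M-V/def2-TZVPD; a small network taught at that level on similar steps corrected its electronic energies. Zero-point energy is missing from the electronic energies, and a hydrogen moves in this step. Barriers count from the first minimum, as gas-phase electronic energy. The calculation gives a climb of 6.2 kcal/mol to the saddle point. One initial conformer underlies the barrier. The barrier is counted from the form with a free carboxylate arm, not from the chelate. For the barrier the guess came to 9.0 kcal/mol, 2.8 kcal/mol too high. The end lies 12.5 kcal/mol below the start. The guess for the end minus the start, -3.0 kcal/mol, proved 9.5 kcal/mol too high. The final form faces a return barrier of 18.7 kcal/mol. The remaining steps of the cycle were not calculated.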